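Let us put the reactant on the board as it stands at its own end of the path, every bond still as drawn: `C[C:3](=[N:6][CH:5](C)[NH2:1])[CH3:9]`. C3 carries the methyl carbon C9 and is doubly bonded to N6. N6 is singly bonded to C5, and C5 bears the amino nitrogen N1 with its hydrogen H1. On the right-hand side we write three molecules: the imine `[H]/[N:1]=[CH:5]/C`, the nitrile `C[C:3]#[N:6]` and methane `[CH4:9]`.

Now we read off what has to happen. C9-H1 forms. N1-H1 breaks, C5-N6 breaks, C9-C3 breaks. C5-N1 rises to a double bond, and C3-N6 goes from the drawn double bond to the drawn triple bond. If we trace the reacting atoms round, H1, N1, C5, N6, C3, C9 and back to H1, they close a ring of six atoms at the transition state.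

That leaves us with questions, and we write them in the corner. Does the path run through one stage or through several? Where on it does the transition state lie? How far has each of the four made or broken bonds come there? And how high is the barrier?

Two conventions, then we walk. On bonding, bond orders are Wiberg bond orders in the IAO basis. On energies, unless something else is named, an energy here is an electronic energy at B3LYP-D3(BJ)/def2-SVP in the gas phase, and a barrier is counted from the minimum at the reactant end of the path.

We start at the reactant end of the bond-changing stretch and look at the gap between C9 and H1, and at the three bonds that are to break: 2% into the stretch of the path in which the bonds change, the electronic energy at B3LYP-D3(BJ)/def2-SVP in the gas phase stands at 20.9 kcal/mol above the minimum at the reactant end of the path; C9-H1 is 2.11 Å long (bond order 0.01), N1-H1 is 1.01 Å long (0.90), C5-N6 is 1.56 Å long (0.91), C9-C3 is 1.75 Å long (0.91).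

Next we go to the middle of the stretch. There we watch the same four contacts again, the two skeletal bonds C5-N6 and C9-C3 on one side of the ring and the hydrogen H1 between N1 and C9 on the other: 50% into that stretch the energy stands at 70.3 kcal/mol; C9-H1 is 1.68 Å long (bond order 0.17), N1-H1 is 1.08 Å long (0.72), C5-N6 is 1.98 Å long (0.46), C9-C3 is 2.29 Å long (0.45).

As for the shape of the path, the path runs in one stage. On the place of the saddle point, the transition state lies at 57% of the stretch of the path in which the bonds change, and judged by how far the bond changes have come, the transition state is central.

Now we compare the bonds at that saddle point, pair by pair. For the two skeletal bonds, C9-C3 and C5-N6 are about equally far along at the transition state. For the two bonds to the hydrogen, at the transition state, N1-H1 and C9-H1 are about equally far along. Across the two pairs, C5-N6 is further along than N1-H1 at the transition state, and at the transition state, C9-H1 is less advanced than C9-C3.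

What remains in our corner is the height. For this fragmentation the calculation finds a barrier in electronic energy above the minimum at the reactant end of the path at B3LYP-D3(BJ)/def2-SVP in the gas phase that comes to 72.3 kcal/mol. Beside it we write the single-point result on the same geometries, a barrier in electronic energy above the minimum at the reactant end of the path at ωB97M-V/def2-TZVP//B3LYP-D3(BJ)/def2-SVP in the gas phase that comes to 77.1 kcal/mol.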